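`Clc1ccccc1[N:7]=[N+:6]=[N-:2].C[C:5]#[C:4]Br>>C[c:5]1[n:2][n:6][n:7](-c2ccccc2Cl)[c:4]1Br`

`CC(C)(C)[N:7]=[N+:6]=[N-:2].C[C:5]#[C:4]Br>>CC(C)(C)[n:7]1[n:6][n:2][c:5](C)[c:4]1Br`

The two reactions shown share their class: either one, taken from left to right as drawn, is a 1,3-dipolar cycloaddition of an azide to an alkyne.

Both the 2-chlorophenyl member and the tert-butyl member start from the same alkyne, with bromine on C4 and a methyl group on C5, and from an organic azide, a chain of N7, N6 and N2 in which N6 carries a positive and N2 a negative formal charge. These two separate molecules make up the left-hand side of each reaction. The right-hand side of each is one molecule, a triazole, with a ring of five atoms in the sequence N7, N6, N2, C5, C4 and no formal charges. Two new bonds stand on the right-hand side: N7-C4 and N2-C5. No connection between atoms is gone. C4-C5, a triple bond on the left-hand side, is a ring bond on the right-hand side, and N6-N2, drawn double on the left-hand side, is also a ring bond there. The one group that is changed is the substituent on N7: a 2-chlorophenyl ring in the one member, a tert-butyl group in the other. On the left-hand side it sits at the end of the azide chain, on N7, an atom that takes up a new bond. On the right-hand side it sits on the same atom, now a ring nitrogen next to C4, which carries the bromine.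

Two reaction energies within 1.0 kcal/mol of each other are too close to call; otherwise the more negative one is named as the lower; the same structures, those optimised in the gas phase, are used in both media; one definition serves both members: right-hand side less left-hand side, taken between the separate, relaxed molecules of the two sides; the reaction energies compared are electronic ones, from the single level B3LYP-D3(BJ)/def2-SVP. The 2-chlorophenyl member's reaction energy in the gas phase amounts to -71.8 kcal/mol, the tert-butyl member's to -73.3 kcal/mol, so that the tert-butyl member lies 1.5 kcal/mol lower. In a conductor-like polarizable continuum model of toluene the 2-chlorophenyl member shows a reaction energy of -72.8 kcal/mol, the tert-butyl member one of -73.5 kcal/mol; with a difference of 0.7 kcal/mol no lower member is named. The difference, the tert-butyl member's reaction energy less the 2-chlorophenyl member's, is itself a reaction energy: that of a formal exchange, the tert-butyl member's reaction run forwards and the 2-chlorophenyl member's run backwards. As the medium changes, the 2-chlorophenyl member's reaction energy shifts by -1.0 kcal/mol, the tert-butyl member's by -0.2 kcal/mol; the difference between the two changes by 0.8 kcal/mol, from -1.5 kcal/mol to -0.7 kcal/mol. For this class the count runs over 420 pairs, which draw on 327 reactions: this change of medium shifts a reaction energy by 0.6 kcal/mol and the difference within a pair by 0.2 kcal/mol, median sizes; in eight pairs out of ten the difference changes by at most 0.6 kcal/mol; of 264 pairs with a lower member in the gas phase, that member is still the lower in the conductor-like model of toluene in 237, the other one in none, and the call is too close in 27; this pair is part of that count. If the pair is a new one of this class, take the difference as it stands in the gas phase and use that value in the conductor-like model of toluene: eight pairs out of ten stay within 0.6 kcal/mol; of the 264 ranked pairs the ranking survives in 237; the 0.2 kcal/mol of a difference compares with 0.6 kcal/mol for a reaction energy on its own: at least double; whether the continuum model is right in itself, these counts do not say. This pair: a change of 0.8 kcal/mol in the difference, outside the 0.6 kcal/mol that covers eight pairs in ten; the ranking that can be given in the gas phase, with the tert-butyl member lower, is too close to call in the conductor-like model of toluene.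

How often such an estimate holds was counted on some computed cases of the class; for further cases it may hold less often.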